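In both reactions the same event takes place. A five-membered ring of one sulfur and four carbon atoms, with a phenyl group on one of the carbons beside sulfur, gives up sulfur dioxide and opens to a diene. The difluoromethyl member runs `O=[S:4]1(=O)[CH2:2][C:3](C(F)F)=[CH:8][C@@H:7]1c1ccccc1>>O=[S:4]=O.FC(F)[C:3](=[CH2:2])/[CH:8]=[CH:7]/c1ccccc1`, and the fluoro member runs `O=[S:4]1(=O)[CH2:2][C:3](F)=[CH:8][C@@H:7]1c1ccccc1>>O=[S:4]=O.F[C:3](=[CH2:2])/[CH:8]=[CH:7]/c1ccccc1`. In the same step, C2-S4 and C7-S4 break, C2-C3 rises to a double bond, C8-C7 rises to a double bond, and C3-C8 drops to a single bond.

One thing differs, the group on C3: difluoromethyl in one member, fluoro in the other. C3 itself gains and loses no bond as drawn, yet its ring double bond moves from the C8 side to the C2 side, and it stands next to C2, one of the two carbons that lose sulfur. C7, the other such carbon, lies two bonds from C3, through C8.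

This discussion stays with these two members and asks three things. What does the change on C3 do to the barrier? What does it do to each of the two breaking bonds at the transition state? And where does the step end in each member?

Take the barrier. Barriers are counted from the reactant at its lowest located minimum; unless something else is named they are given in electronic energy, in the gas phase, at ωB97M-V/def2-TZVP//B3LYP-D3(BJ)/def2-SVP. For this pair, from the difluoromethyl member to the fluoro member the barrier in electronic energy above the reactant at its lowest located minimum at ωB97M-V/def2-TZVP//B3LYP-D3(BJ)/def2-SVP in the gas phase goes down by 1.2 kcal/mol, from 29.2 kcal/mol to 28.0 kcal/mol.

Now the transition states, one bond at a time. C2 is bonded directly to C3, the atom that carries the change. How long is C2-S4 at each saddle point? C2-S4 at the transition state of the fluoro member, 2.13 Å, is longer than that bond at the transition state of the difluoromethyl member, 2.09 Å. C7 is reached from C3 through C8. What of C7-S4? C7-S4 at the transition state of the fluoro member, 2.44 Å, is shorter than that bond at the transition state of the difluoromethyl member, 2.49 Å.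

Within each member, how do the two bonds stand against each other? The bond orders are of Wiberg's kind, in the IAO basis, at B3LYP-D3(BJ)/def2-SVP. At the transition state of the difluoromethyl member, C2-S4 is less advanced than C7-S4, and C7-S4 is further along than C2-S4 at the transition state of the fluoro member. How much of the change has been made at this point? The mean share of their change in bond order that the two breaking bonds have made at the transition state of the difluoromethyl member, 50%, and that at the transition state of the fluoro member, 50%, are about the same. How evenly are the two bonds changing? The synchronicity at the transition state of the fluoro member, 0.79, is larger than that at the transition state of the difluoromethyl member, 0.70. As for the place of the saddle point on the path, the transition state is central in both members.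

Where does the step end? The reaction energy in electronic energy between the separate, relaxed molecules of the two sides at ωB97M-V/def2-TZVP//B3LYP-D3(BJ)/def2-SVP in the gas phase for the difluoromethyl member, 14.4 kcal/mol, is higher than that for the fluoro member, 10.6 kcal/mol.

The same structures carry a second pair of barriers. The barrier in electronic energy above the reactant at its lowest located minimum at B3LYP-D3(BJ)/def2-SVP in the gas phase for the difluoromethyl member, 15.3 kcal/mol, and that for the fluoro member, 14.6 kcal/mol, are about the same.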